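`C/[N+:9]([CH2-:3])=[CH:7]/[C:1](C)=[O:5].Cl[C:6]#[CH:10]>>C[N:9]1[CH2:3][CH:10]=[C:6](Cl)[C@@H:7]1[C:1](C)=[O:5]`

`C/[N+:9]([CH2-:3])=[CH:7]/[C:1](C)=O.FC(F)(F)[C:6]#[CH:10]>>C[N:9]1[CH2:3][CH:10]=[C:6](C(F)(F)F)[C@@H:7]1[C:1](C)=O`

Taken from left to right as drawn, the one reaction is a 1,3-dipolar cycloaddition of an azomethine ylide to an alkyne and so is the other.

The chloro member and the trifluoromethyl member start from one and the same azomethine ylide, `[CH2-:3]/[N+:9](C)=[CH:7]\[C:1](C)=[O:5]`. Its chain runs from the methylene end C3, which carries the formal negative charge, through N9, which carries the formal positive charge and a methyl group, to the methine carbon C7, and C7 bears the acetyl group with its carbon C1 and oxygen O5. Beside the ylide stands a terminal alkyne, with C10 bearing hydrogen and C6 bearing the substituent. On the right-hand side of each reaction stands a single neutral molecule with a five-membered ring of N9, C3, C10, C6 and C7. It has two bonds that the left-hand side lacks: C7-C6 and C3-C10. The triple bond C6-C10 of the alkyne is a double bond in the ring, and the ylide's carbon-nitrogen double bond is a single bond there. No pair of atoms bonded on the left is parted on the right. The one group that is changed is the substituent on C6: a chlorine atom in the chloro member, a trifluoromethyl group in the trifluoromethyl member. On each side it sits directly on C6, an atom whose bonds change: on the alkyne on the left, and on the right on the ring carbon joined to C7 and doubly bonded to C10.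

One definition serves both members: right-hand side less left-hand side, taken between the separate, relaxed molecules of the two sides; what is compared throughout is the electronic reaction energy in the gas phase; reaction energies are ranked with their signs, the more negative being the lower, and not ranked at 1.0 kcal/mol or less apart; reactants and products keep the structures optimised at B3LYP-D3(BJ)/def2-SVP, at whichever level their energy is computed.

At M06-2X/def2-TZVP the reaction energy of the chloro member is -71.1 kcal/mol and that of the trifluoromethyl member -73.3 kcal/mol: the trifluoromethyl member is lower in reaction energy by 2.2 kcal/mol.

Taken at ωB97M-V/def2-TZVP, the reaction energy is -76.2 kcal/mol in the chloro member's case and -78.0 kcal/mol in the trifluoromethyl member's, so that the trifluoromethyl member lies 1.8 kcal/mol lower.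

The difference, the trifluoromethyl member's reaction energy less the chloro member's, is itself a reaction energy: that of a formal exchange, the trifluoromethyl member's reaction run forwards and the chloro member's run backwards.

As the level changes, the chloro member's reaction energy shifts by -5.1 kcal/mol, the trifluoromethyl member's by -4.7 kcal/mol; the difference was -2.2 kcal/mol and becomes -1.8 kcal/mol: a change of 0.4 kcal/mol.

In this class, where 545 pairs of 374 reactions are counted, this change of level shifts a reaction energy by 5.4 kcal/mol and the difference within a pair by 0.3 kcal/mol, median sizes; in eight pairs out of ten the difference changes by at most 0.9 kcal/mol; of 467 pairs with a lower member at M06-2X/def2-TZVP, that member is still the lower at ωB97M-V/def2-TZVP in 461, the other one in none, and the call is too close in 6; this pair was itself counted.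

Given a further pair from this class, take the difference at ωB97M-V/def2-TZVP to be its value at M06-2X/def2-TZVP: within 0.9 kcal/mol of that value eight times out of ten; the ranking is kept in 461 of 467 ranked pairs; for a single reaction energy the median shift is 5.4 kcal/mol, two times the difference's 0.3 kcal/mol or more; the accuracy of either level is not what these counts test.

Held against that rule, this pair's difference changes by 0.4 kcal/mol, within the rule's 0.9 kcal/mol; at M06-2X/def2-TZVP as at ωB97M-V/def2-TZVP, the lower reaction energy belongs to the trifluoromethyl member.

How often such an estimate holds was counted on some computed cases of the class; for further cases it may hold less often.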